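Question: what is the barrier of the step `C[N:3]=[N+:5]=[N-:9].C[C:4](C)=[CH:6]C1OCCO1>>C[N:3]1[N:5]=[N:9][C:4](C)(C)[C@@H:6]1C1OCCO1`, and how does its number depend on the kind of energy and the starting point of the count?

In the azide, N3 carries a methyl group, N5 is the central nitrogen and N9 is the open end. In the alkene, C4 carries two methyl groups, while C6 carries one hydrogen and the cyclic acetal. The bonds N3-C6 and N9-C4 form, and a ring closes. C6-C4 drops to a single bond, and so does N3-N5. The step drawn here, read from left to right, is a 1,3-dipolar cycloaddition of an azide to an alkene.

The forecaster reasoned that the methyl groups on C4 would push electron density into the double bond. It expected a price as well, since C4 would have to pyramidalize and N9 would have to approach between two methyl groups. The forecaster concluded that the barrier should lie somewhat above that of the parent azide with bare ethylene. For the reaction energy, the forecaster reasoned that two new carbon-nitrogen sigma bonds should pay for the lost pi bonding. It expected the quaternary C4 next to the acetal on C6 to erode part of that gain. The forecaster concluded that the step should be moderately exothermic.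

To fix the terms: unless something else is named, an energy here is an electronic energy at ωB97M-V/def2-TZVP on geometries from B3LYP-D3(BJ)/def2-SVP in the gas phase and a barrier is counted from the separated molecules. The calculation gives a barrier that comes to 19.7 kcal/mol above the separated molecules, in electronic energy at ωB97M-V/def2-TZVP//B3LYP-D3(BJ)/def2-SVP in the gas phase. On the height of this saddle point, the blind forecast of 22.0 kcal/mol for the barrier in electronic energy above the separated molecules at ωB97M-V/def2-TZVP//B3LYP-D3(BJ)/def2-SVP in the gas phase came out 2.3 kcal/mol too high.

Zero-point energy comes next, with a barrier that comes to 20.8 kcal/mol above the separated molecules, in electronic energy with zero-point energy at ωB97M-V/def2-TZVP//B3LYP-D3(BJ)/def2-SVP in the gas phase. Enthalpy brings a barrier that comes to 20.2 kcal/mol above the separated molecules, in enthalpy at ωB97M-V/def2-TZVP//B3LYP-D3(BJ)/def2-SVP in the gas phase. Free energy stands apart, with a barrier that comes to 34.0 kcal/mol above the separated molecules, in free energy (harmonic, 1 atm) at ωB97M-V/def2-TZVP//B3LYP-D3(BJ)/def2-SVP in the gas phase.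

The treatment of low modes after Grimme gives each vibration an entropy between that of a harmonic oscillator and that of a free rotor, closer to the rotor the softer the vibration, and it leaves zero-point energy and enthalpy harmonic. This treatment yields a barrier that comes to 34.2 kcal/mol above the separated molecules, in free energy (low modes after Grimme, 1 atm) at ωB97M-V/def2-TZVP//B3LYP-D3(BJ)/def2-SVP in the gas phase. A change of standard state brings a barrier that comes to 32.1 kcal/mol above the separated molecules, in free energy (harmonic, 1 M) at ωB97M-V/def2-TZVP//B3LYP-D3(BJ)/def2-SVP in the gas phase. The same change, applied to the Grimme treatment, brings a barrier that comes to 32.3 kcal/mol above the separated molecules, in free energy (low modes after Grimme, 1 M) at ωB97M-V/def2-TZVP//B3LYP-D3(BJ)/def2-SVP in the gas phase.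

The count can also start at the reactant end of the path, which yields a barrier that comes to 25.4 kcal/mol above the complex of the two partners, in electronic energy at ωB97M-V/def2-TZVP//B3LYP-D3(BJ)/def2-SVP in the gas phase. From that same zero, the free-energy count shows a barrier that comes to 29.2 kcal/mol above the complex of the two partners, in free energy (harmonic, 1 atm) at ωB97M-V/def2-TZVP//B3LYP-D3(BJ)/def2-SVP in the gas phase. How far apart do the two zeros lie? Counted from the complex of the two partners the barrier in electronic energy at B3LYP-D3(BJ)/def2-SVP in the gas phase is 8.3 kcal/mol higher than counted from the separated molecules. One caution: in a basis of this size each partner borrows the other's basis functions once the two are close, which lowers the complex and the transition state by a few kcal/mol against the separated molecules (basis-set superposition).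

The path ends in the five-membered ring of `CN1N=NC(C)(C)[C@@H]1C1OCCO1`. The path closes with a reaction energy that comes to -30.6 kcal/mol between the minima at the two ends of the path, in electronic energy at ωB97M-V/def2-TZVP//B3LYP-D3(BJ)/def2-SVP in the gas phase. Beside it stands a reaction energy that comes to -25.1 kcal/mol between the minima at the two ends of the path, in electronic energy at B3LYP-D3(BJ)/def2-SVP in the gas phase. The separated side yields a reaction energy that comes to -36.3 kcal/mol between the separate, relaxed molecules of the two sides, in electronic energy at ωB97M-V/def2-TZVP//B3LYP-D3(BJ)/def2-SVP in the gas phase. The blind forecast of -24.0 kcal/mol for the reaction energy in electronic energy between the separate, relaxed molecules of the two sides at ωB97M-V/def2-TZVP//B3LYP-D3(BJ)/def2-SVP in the gas phase came out 12.3 kcal/mol too high.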